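How high is the barrier of the step `O=C(Nc1nc2ccc(OC(F)(F)F)cc2s1)N(C[CH:6]=[CH2:9])c1c(Cl)cc(O)c[c:1]1>>O=C(Nc1nc2ccc(OC(F)(F)F)cc2s1)N1C[CH:6][CH2:9][c:1]2cc(O)cc(Cl)c21`, and how far apart do the two reacting carbons stand at its transition state? In kind, the step is a closure of a six-membered ring by an aryl radical onto an allyl group.

In the reactant, C1 is a ring carbon drawn with no hydrogen and an unpaired electron. Its neighbour in the ring bears the nitrogen, and the other ring neighbour of that carbon bears chlorine; a hydroxyl group sits para to the nitrogen. The nitrogen also carries the allyl group, whose methylene group is bonded to C6, with C9 as the terminal carbon of the double bond C9-C6. A carbonyl group on the same nitrogen links it to a second nitrogen on a benzothiazole ring, which bears a trifluoromethoxy group.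

Comparing the two drawings, C9-C1 forms, and C9-C6 becomes a single bond. In the product, the unpaired electron is drawn on C6, and the new ring runs through the nitrogen, the methylene group, C6, C9, C1 and the ring carbon that bears the nitrogen.

Two questions open up from this drawing. How far apart are C9 and C1 at the saddle point? And how does C9-C6 there compare with the same bond in the reactant and in the product?

The saddle point has C9-C1 at 2.33 Å at the saddle point, beside C9-C6 of length 1.35 Å at the saddle point. The reactant has C9-C6 at 1.32 Å at the reactant end, and the product has C9-C6 at 1.49 Å at the path's product end. The product also shows C9-C1 of length 1.51 Å at the path's product end.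

What remains is the energy of the step. For the energies, gas-phase free energy (1 atm, 298 K, Grimme's treatment of low modes) is meant, counted from the reactant-side minimum. Behind both energies and geometries stands a neural network potential named OrbMol v2. This transition state carries a 5.1 kcal/mol barrier. The step closes with a reaction energy of -36.9 kcal/mol from the first minimum to the last. The path began from a single starting conformer. The potential mimics ωB97M-V/def2-TZVPD.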